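`C[CH2:3][S:7][S@:1](c1ccccc1F)=[O:9]`

I start with the ring. Five reacting atoms make it up: H3, C3, S7, S1 and O9. I walk round it. H3 is bonded to C3. C3 is bonded to S7. S7 is bonded to S1. S1 is bonded to O9. The link from O9 back to H3 closes the ring.

Now I write the whole thing down. The reaction as drawn is `C[CH2:3][S:7][S@:1](c1ccccc1F)=[O:9]>>C[CH:3]=[S:7].Fc1ccccc1[S:1][OH:9]`. As drawn, from left to right, this step is a syn elimination of a thiosulfinate over five centres, giving a thiocarbonyl compound and a sulfenic acid.

I read the left side. The reactant is `C[CH2:3][S:7][S@@:1](=[O:9])c1ccccc1F`. C3 also bears a methyl group. S1 also bears a benzene ring with one fluorine, on the carbon next to the one bonded to S1. O9 is double-bonded to S1.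

I read the right side. The structure `C[CH:3]=[S:7]` holds C3 and S7. The structure `[OH:9][S:1]c1ccccc1F` holds S1, O9 and H3. So I commit to the bond list. H3-O9 forms. H3-C3 breaks. S7-S1 breaks. One bond forms and two break. C3-S7 rises to a double bond. S1-O9 drops to a single bond. The methyl group and the benzene ring stay as drawn on both sides.

Two things stay open for me: the height of the climb and the place of the transition state.

I need terms for any number. I take this convention: what follows is electronic energy at B3LYP-D3(BJ)/def2-SVP in the gas phase, with each barrier counted from the minimum at the reactant end of the path, wherever nothing else is named. The bond orders are of Wiberg's kind, in the IAO basis. As for the path, along the path the bonds change in one stage.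

I look at the three drawn bonds by their labels: H3-O9, H3-C3, S7-S1. 26% into the stretch of the path in which the bonds change, the electronic energy at B3LYP-D3(BJ)/def2-SVP in the gas phase stands at 5.0 kcal/mol above the minimum at the reactant end of the path; H3-O9 is 1.83 Å long (bond order 0.08), H3-C3 is 1.11 Å long (0.86), S7-S1 is 2.44 Å long (0.63).

How high is the climb? The climb comes out as a 17.0 kcal/mol barrier above the minimum at the reactant end of the path, in electronic energy at B3LYP-D3(BJ)/def2-SVP in the gas phase. Beside it stands a 28.9 kcal/mol barrier above the minimum at the reactant end of the path, in electronic energy at ωB97M-V/def2-TZVP//B3LYP-D3(BJ)/def2-SVP in the gas phase.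

Where does the transition state lie? 55% of the stretch of the path in which the bonds change lies before the transition state. How far have the bond changes come there? Judged by how far the bond changes have come at the transition state, 55% on average (under 40% early, over 60% late), the transition state is central; the per cent of the stretch says where it lies on the way, which is another measure.

I go on and check the same three bonds: H3-O9, H3-C3, S7-S1. 76% into the stretch of the path in which the bonds change, the electronic energy at B3LYP-D3(BJ)/def2-SVP in the gas phase stands at 10.9 kcal/mol above the minimum at the reactant end of the path; H3-O9 is 1.00 Å long (bond order 0.75), H3-C3 is 1.81 Å long (0.11), S7-S1 is 2.74 Å long (0.18).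

The path goes on beyond the point at 76% of that stretch: the energy there is still 8.6 kcal/mol above the minimum at the product end of the path. The calculation gives a reaction energy of 2.3 kcal/mol between the minima at the two ends of the path, in electronic energy at B3LYP-D3(BJ)/def2-SVP in the gas phase. The def2-SVP basis is too small for the bonds of oxidised sulfur. This step's reaction energy is better taken from ωB97M-V/def2-TZVP, which on the same geometries gives +11.2 kcal/mol.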